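Four bonds have to change in `COc1cccc([NH2+:1][BH3-:9])c1.[CH2:4]=[O:8]>>COc1cccc([NH:1][BH2:9])c1.[CH3:4][OH:8]`: H1-O8 and H9-C4 form, H1-N1 and B9-H9 break. As drawn, from left to right, this step is a transfer of two hydrogens from an amine borane to a carbonyl group.

Start with the amine borane, `[BH3-:9][NH2+:1]c1cccc(OC)c1`. Its nitrogen, N1, carries four groups as drawn: the aromatic ring, H1, a second hydrogen and the boron atom B9. B9 carries four as well: N1, H9 and two further hydrogens. The drawing puts a formal plus charge on N1 and a formal minus charge on B9. The aromatic ring is a six-membered benzene ring with a methoxy group on it. That group stands meta to the ring carbon holding N1, with one ring carbon between the two, and it is bonded to none of the reacting atoms.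

The partner is formaldehyde, `[CH2:4]=[O:8]`. Its carbon, C4, carries two hydrogens and a double bond to O8, and O8 carries no hydrogen at all. There is no other group on either atom.

Now follow the two hydrogens one at a time. H9 starts on boron and ends on carbon: B9-H9 breaks and H9-C4 forms. H1 starts on nitrogen and ends on oxygen: H1-N1 breaks and H1-O8 forms. The two hydrogens leave neighbouring atoms, N1 and B9, and arrive on neighbouring atoms, C4 and O8. In the same step, C4-O8 drops to a single bond.

On the product side, formaldehyde has become methanol, `[CH3:4][OH:8]`, with three hydrogens on C4 and the former H1 on O8. The amine borane has become `[BH2:9][NH:1]c1cccc(OC)c1`. There N1 holds the aromatic ring, B9 and one hydrogen, while B9 holds N1 and two hydrogens. Both formal charges are gone from the drawing. N1 and B9 stay joined, and B9-N1 is drawn as a single line on both sides of the arrow. The aromatic ring and its methoxy group come through the step as drawn at the start.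

How far a bond has come means the share that it has made of its change in Wiberg bond order between the path's two ends; energies are electronic, at B3LYP-D3(BJ)/def2-SVP, in the gas phase, counted from the complex of the two partners. The step has a barrier of 5.7 kcal/mol and a reaction energy of -26.9 kcal/mol. The saddle point has H1-O8 at 1.43 Å (bond order 0.25), H9-C4 at 1.41 Å (bond order 0.41), H1-N1 at 1.12 Å (bond order 0.64) and B9-H9 at 1.36 Å (bond order 0.53). 34%: so far, on the mean, the four forming and breaking bonds have come at the saddle point; over 235 steps of the class, computed alike, the median is 38%, and the middle eight tenths run from 34% to 40%: this step lies at the lower edge of that span, within a point of its end. Up to a reaction energy of -17.5 kcal/mol, their median, these steps make up the more downhill half, with saddle points at a median of 36%; the other half at 39%: in this class the bonds have come less far at the saddle points of the more downhill steps; this step is of the more downhill half. From class to class: of the 167 classes computed alike, the third whose median reaction energies are the most downhill (-107.9 kcal/mol to -35.0 kcal/mol) has its classes' saddle points at a median of 26%, the middle third 39%, the third at the uphill end (-7.8 kcal/mol to +38.4 kcal/mol) 51%; this step's class, at -17.5 kcal/mol, is of the middle third; for related steps textbooks know this direction, the more downhill the earlier the saddle point, as the Hammond postulate. Eight of ten or more of the steps of this step's class keep within 4 points of its median; allow for as much on a next step of the class; less far the more downhill that next step is.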